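Two bonds have to break and one has to form in `C1N=[C:7]([CH3:3])[CH:2]1[N:6]=[CH2:8]>>C(N=[C:7]=[CH2:3])/[CH:2]=[N:6]/[CH3:8]`: C8-H3 forms, while C3-H3 and C2-C7 break. Let us read the left side. We have a four-membered ring of C2, C7, a nitrogen and a methylene carbon. C7 carries the methyl group with C3, and C2 carries N6, which is doubly bonded to the methylene end C8. So H3 has to travel from C3 to C8, and the ring has to open at C2-C7.

Now the bonds that only change order. C3-C7 rises to a double bond. C2-N6 rises to a double bond. C8-N6 drops to a single bond. On the right side we see an open chain: C7 stands between two double bonds, one to C3 and one to the former ring nitrogen, and C8 has become a methyl group on N6.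

We locate the saddle point and the minima on both sides at B3LYP-D3(BJ)/def2-SVP, and at the saddle point the reacting atoms H3, C3, C7, C2, N6 and C8 form a ring of six atoms. Every other level here is a single point on those geometries. So we have questions for the board. How high is the barrier for this hydrogen transfer and ring opening? How far does that number differ from one level to another? And what does the reaction energy come to at each of them?

What follows is electronic energy at B3LYP-D3(BJ)/def2-SVP in the gas phase wherever nothing else is named, with each barrier counted from the minimum at the reactant end of the path.

We begin with the shifts. The first of the other levels keeps the basis set of the geometry's own level. In the calculation, set against B3LYP-D3(BJ)/def2-SVP, B3LYP/def2-SVP//B3LYP-D3(BJ)/def2-SVP raises the barrier, counted from the minimum at the reactant end of the path, by 1.7 kcal/mol, both in electronic energy in the gas phase. The second carries another functional and another basis set in its name. For this second single point, set against B3LYP-D3(BJ)/def2-SVP, ωB97M-V/def2-TZVP//B3LYP-D3(BJ)/def2-SVP raises the barrier, counted from the minimum at the reactant end of the path, by 6.1 kcal/mol, both in electronic energy in the gas phase.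

With the shifts on the board, we write down the barriers themselves. The calculation tells us that the barrier in electronic energy above the minimum at the reactant end of the path in the gas phase, always with the saddle point and the minima on both sides as optimised at B3LYP-D3(BJ)/def2-SVP, comes to 53.0 kcal/mol at B3LYP-D3(BJ)/def2-SVP, 54.7 kcal/mol at B3LYP/def2-SVP and 59.2 kcal/mol at ωB97M-V/def2-TZVP.

That leaves the two minima at the ends of the path, and the same three levels. The calculation starts the column with a reaction energy of 1.0 kcal/mol in electronic energy between the minima at the two ends of the path at B3LYP-D3(BJ)/def2-SVP in the gas phase. Then comes a reaction energy of 0.2 kcal/mol in electronic energy between the minima at the two ends of the path at B3LYP/def2-SVP//B3LYP-D3(BJ)/def2-SVP in the gas phase. The column ends with a reaction energy of 4.4 kcal/mol in electronic energy between the minima at the two ends of the path at ωB97M-V/def2-TZVP//B3LYP-D3(BJ)/def2-SVP in the gas phase.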